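In the reactant of `[H]/N=[N:2]/C=[C:6](/C)[CH:1]=C>>[H]/N=[N+:2](/C=[C-:6]/C)[CH:1]=C`, a methyl group and a vinyl group, attached through C1, sit on C6, while N2 carries a nitrogen-nitrogen double bond. A carbon-nitrogen bond forms and a carbon-carbon bond breaks: this pattern the step shares with the other members of its class, steps that start from one molecule, all from two public data sets, all recomputed alike. Membership goes by the changing bonds and by which of them share an atom, not by what else the molecule bears; the largest member has 10 non-hydrogen atoms.

The reactant is an open chain with one methyl branch and seven non-hydrogen atoms, and it carries no formal charges. Its terminal nitrogen bears one hydrogen and is double-bonded to N2. N2 is singly bonded to a methine carbon, and this carbon is double-bonded to C6. N2 and C6 are therefore both neighbours of that one methine carbon. C6 bears no hydrogen: its three neighbours are the methine carbon, the methyl carbon and C1. C1 bears one hydrogen and is double-bonded to a terminal methylene carbon. The two changing bonds share C1. C6-C1 breaks and C1-N2 forms, and the vinyl group passes from C6 to N2. In the product, the new C1-N2 bond gives N2 a third neighbouring atom and a formal positive charge. C6, with the methyl group and the double bond to the methine carbon as its remaining bonds, bears a formal negative charge.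

On geometries from B3LYP-D3(BJ)/def2-SVP throughout: electronic energies in the gas phase, with barriers from the minimum at the reactant end of the path. 74.8 kcal/mol at B3LYP-D3(BJ)/def2-SVP, 77.5 kcal/mol at ωB97M-V/def2-TZVP: this step's barrier moves by +2.7 kcal/mol between the two. Among the 297 steps of its class computed alike the median move is -1.9 kcal/mol; between -5.2 kcal/mol and +5.7 kcal/mol lie eight of ten: this step lies inside that span. A median move of -1.9 kcal/mol is less than the scatter around it: the allowance counts for more than the median; for a next step computed alike expect the barrier at ωB97M-V/def2-TZVP within 7.6 kcal/mol of its barrier at B3LYP-D3(BJ)/def2-SVP plus the class's median: it held in eight of ten or more of these steps. Taken as it is, this step's barrier at B3LYP-D3(BJ)/def2-SVP misses the one at ωB97M-V/def2-TZVP by 2.7 kcal/mol; once the median is added the distance is 4.6 kcal/mol (the sum: 72.9 kcal/mol): within the allowance; here the barrier at B3LYP-D3(BJ)/def2-SVP taken as it is lies nearer than the sum. The 297 steps counted include this step.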